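The step is drawn as `COc1ccc(OC)c2c1C(=O)C=C([C@@H](CC=C(C)C)OCC(C)(C)[OH:9])C2=O.CN(C)c1cc[n+:5]([C:6](C)=O)cc1.CC(C)C(=O)[O-:4]>>COc1ccc(OC)c2c1C(=O)C=C([C@@H](CC=C(C)C)OCC(C)(C)[O:9][C:6](C)=O)C2=O.CC(C)C(=O)[OH:4].CN(C)c1cc[n:5]cc1`. In the substrate, O9 is the hydroxyl oxygen on a carbon that bears two methyl groups, and H9 is the hydrogen on O9. In the acetyl dimethylaminopyridinium, C6 is the carbonyl carbon of the acetyl group, bonded to the ring nitrogen N5, which bears the formal positive charge. The isobutyrate bears its negative charge on O4. On the right of the arrow, O9 is bonded to C6 in the ester, the former H9 is bonded to O4 in the carboxylic acid, and N5 is the neutral ring nitrogen of the dimethylaminopyridine. O9-C6 and H9-O4 form; C6-N5 and O9-H9 break.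

As drawn, the step is an acyl transfer from an acyl pyridinium ion to an alcohol, with a carboxylate taking the proton.

The forecaster was given the drawings, the changing bonds, the method and the questions, and no number. The forecaster reasoned that the acetyl dimethylaminopyridinium would be a very activated acyl donor, tempered somewhat by the dimethylamino group. It argued that the carboxylate would be a strong base in the gas phase and that the proton transfer would be easy. The forecaster expected the two methyl groups beside O9 to impede its approach to C6. It also expected a cost for reorganising the tightly bound ion pair among the reactants. From these factors the forecaster inferred a figure for the barrier. The forecaster expected O9-C6 at the saddle to be long but well developed. It reasoned that the bare carboxylate would be very basic and that O9 would become far more acidic as it bonds to the cationic acyl carbon. The forecaster concluded that the proton should have moved substantially and that O9-H9 should be stretched well beyond its normal length.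

Both energies and geometries come from OrbMol v2, a neural network potential. The potential stands in for ωB97M-V with def2-TZVPD. A small network taught on like steps at the potential's target DFT level adjusted the electronic energies and left the geometries unchanged. Barriers are counted from the starting minimum, as gas-phase electronic energy; in that minimum the molecules lie together as one complex.

For this step the computation yields a barrier that comes to 14.7 kcal/mol, and the blind forecast of 13.0 kcal/mol for the barrier lies 1.7 kcal/mol under the calculated value. Next comes an energy change of -7.6 kcal/mol between the two end minima, with the products still together as one complex. The barrier starts from one conformer and arrangement of the partners, and a lower one is not ruled out.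

Now the four bonds, one at a time. The Wiberg bond orders were taken from GFN2-xTB. The bond between the acetyl carbon and the ring nitrogen appears as C6-N5 at 1.45 Å at the reactant end of the path and C6-N5 at 1.53 Å in the transition state. The same atom pair carries C6-N5 with a bond order of 0.81.

In the carboxylic acid, the new bond to hydrogen shows H9-O4 of length 0.98 Å at the product end. Beside it stand H9-O4 at 1.16 Å in the transition structure and H9-O4 with a bond order of 0.48.

In the ester, the new carbon-oxygen bond shows O9-C6 of length 1.36 Å at the path's end. Between the same atoms stands O9-C6 with a bond order of 0.39 in the transition structure. The optimised saddle point has O9-C6 at 1.90 Å at the saddle point, and the forecast of 1.70 Å for O9-C6 is 0.20 Å shorter than the calculated value.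

The hydroxyl group of the substrate shows O9-H9 of length 0.99 Å in the path's first minimum. The same atom pair has O9-H9 with a bond order of 0.35 at the saddle point. The optimised saddle point places the hydrogen with O9-H9 measuring 1.27 Å at the saddle, and the guess of 1.20 Å for O9-H9 is 0.07 Å shorter than the calculated value. The electronic energies contain no zero-point energy, and a hydrogen moves in this step. The path ends with the pyridine off the carbon, and a shallow adduct in between cannot be ruled out at the reference level.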